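In `C/[C:3](C[C:5](=O)[NH2:9])=[CH:1]/O>>C[C@:3]1([C@H:1](O)[NH2:9])C[C:5]1=O`, the bonds C5-C3 and N9-C1 have to be made and the bond C5-N9 has to be broken. A carbon-carbon bond forms, a carbon-nitrogen bond forms, a carbon-nitrogen bond breaks and a carbon-carbon double bond becomes a single bond: this step and the other members of its class, steps that start from one molecule, taken from two public data sets and computed anew, share this pattern of bonds. The sorting looks at the changing bonds and at which of them share an atom, at nothing beyond in the molecule; the members hold up to 10 non-hydrogen atoms. The reactant `C/[C:3](=[CH:1]/O)C[C:5]([NH2:9])=O` is an open-chain molecule that carries an enol and a primary amide, joined through one methylene group. C1 is the enol carbon and bears the hydroxyl group and one hydrogen. C3, its partner in the double bond, bears a methyl group and the methylene group. C5 is the amide carbon: it bears the carbonyl oxygen, the methylene group and N9, the nitrogen of an amino group with two hydrogens. The methylene carbon stands between C3 and C5, and along the chain three atoms separate C1 from N9. In the step the amino group passes from C5 to C1, and C3-C1 drops to a single bond. At the saddle point the reacting atoms C1, C3, C5 and N9 form a ring of four atoms. The product `C[C@:3]1([C@@H:1]([NH2:9])O)C[C:5]1=O` is a cyclopropanone: its new three-membered ring consists of C3, the methylene carbon and the carbonyl carbon C5. C3 now bears the methyl group and C1 outside the ring, and C1 bears the hydroxyl group, the amino group and one hydrogen. On geometries from B3LYP-D3(BJ)/def2-SVP throughout: electronic energies in the gas phase, with barriers from the minimum at the reactant end of the path. From B3LYP/def2-SVP to B3LYP-D3(BJ)/def2-SVP this step's barrier goes from 74.9 kcal/mol to 74.7 kcal/mol: by -0.2 kcal/mol. Over 182 steps of the class, computed alike, that change has a median of -0.7 kcal/mol; its middle eight tenths run from -1.8 kcal/mol to +0.2 kcal/mol: this step lies inside that span. The class moves by -0.7 kcal/mol in the median, by less than its allowance; on a single step the median may help or not; what carries over to a next step computed alike is the barrier at B3LYP/def2-SVP plus the class's median, with an allowance of 1.1 kcal/mol, as an estimate of the barrier at B3LYP-D3(BJ)/def2-SVP: of the steps counted, eight of ten or more bear that out. Left as it stands, this step's 74.9 kcal/mol at B3LYP/def2-SVP lies 0.2 kcal/mol from its barrier at B3LYP-D3(BJ)/def2-SVP; the sum with the median, 74.2 kcal/mol, is 0.5 kcal/mol off, within the allowance; here the barrier at B3LYP/def2-SVP taken as it is lies nearer than the sum. The 182 steps counted include this step.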